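`N#Cc1cccc(/[CH:3]=[CH:8]/[CH2:5][SiH3:6])c1`

Two bonds have to change here, a new Si6-C3 bond to be made and the Si6-C5 bond to be broken, in this reaction: `N#Cc1cccc(/[CH:3]=[CH:8]/[CH2:5][SiH3:6])c1>>N#Cc1cccc([C@@H:3]([CH:8]=[CH2:5])[SiH3:6])c1`. As drawn, from left to right, this step is a 1,3-silyl shift of an allylsilane. On the left stands a benzene ring with two groups in a meta relation, a cyano group and a three-carbon chain. The chain runs from C3, which is joined to the ring, through C8 to C5, and a trans double bond links C3 and C8. In this reactant C3 and C8 each hold one hydrogen, while C5 is a methylene carbon that holds the silyl group, Si6 with its three hydrogens. On the right stands an isomer of that molecule, with the chain now branched at C3 and ending in a terminal alkene. C5-C8 rises to a double bond, and C8-C3 drops to a single bond. C5 is now a methylene end with two hydrogens and no silicon. C3 carries four different partners, namely the ring, Si6, C8 and one hydrogen, and the product is drawn with one defined configuration at this carbon. Electronic energies in the gas phase are used throughout; both levels are run on one set of geometries, from B3LYP-D3(BJ)/def2-SVP; each reaction energy is taken between the reactant and the product, each at its lowest located minimum. At B3LYP/def2-SVP this step's reaction energy is 9.2 kcal/mol; at B3LYP-D3(BJ)/def2-SVP it is 6.3 kcal/mol; that is a shift of -2.9 kcal/mol. For this class (227 counted steps), the median shift is -2.0 kcal/mol and eight of ten fall between -2.8 kcal/mol and -0.7 kcal/mol; among those counted, this step lies under that span. As to a further step of the class, the reaction energy at B3LYP-D3(BJ)/def2-SVP is estimated as the one at B3LYP/def2-SVP less 2.0 kcal/mol; the margin is 1.3 kcal/mol, that span's farthest reach from its median; that margin is on the change of level alone. Worked on this step, 9.2 kcal/mol less 2.0 kcal/mol makes 7.2 kcal/mol, against 6.3 kcal/mol at B3LYP-D3(BJ)/def2-SVP; the difference, 0.9 kcal/mol, is inside the margin; since the margin is the span's longer side, a step beyond the end nearer the median can still lie inside it.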